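Let us begin with what the drawing gives us. The ring is `O=c1o[cH:3][cH:4][cH:1][c:2]1C(F)(F)F`: C2 carries the trifluoromethyl group and stands next to the lactone carbonyl carbon, while C3 carries a hydrogen and stands next to the ring oxygen. Between them run C1 and C4. With acetylene, `[CH:7]#[CH:6]`, the reaction as drawn is `O=c1o[cH:3][cH:4][cH:1][c:2]1C(F)(F)F.[CH:7]#[CH:6]>>O=C1O[C@H:3]2[CH:4]=[CH:1][C@:2]1(C(F)(F)F)[CH:7]=[CH:6]2`. We see two bonds form, C2-C7 and C3-C6, and in the product C1-C4 rises to a double bond, while C1-C2 and C3-C4 drop to single bonds and C6-C7 drops from a triple to a double bond.

Now we make our one change. A hydrogen of the alkyne gives way to a tert-butyl group, and the partner becomes `CC(C)(C)[C:7]#[CH:6]`. That group stands on C7, a reacting atom, where the new bond C2-C7 forms. The atom at the other end of that bond, C2, already carries the trifluoromethyl group.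

The forecaster reasoned that the tert-butyl group on C7 would meet the trifluoromethyl group on C2 across the forming bond. The forecaster judged that the penalty for this would outweigh any weak donation from the tert-butyl group. The forecaster expected the hydrogen member to have the lower barrier and guessed the size of the gap as well.

What follows is electronic energy at ωB97M-V/def2-TZVP on geometries from B3LYP-D3(BJ)/def2-SVP in the gas phase wherever nothing else is named, with each barrier counted from the separated molecules. The blind forecast that the hydrogen member would have the lower barrier holds: the barrier in electronic energy above the separated molecules at ωB97M-V/def2-TZVP//B3LYP-D3(BJ)/def2-SVP in the gas phase for the hydrogen member, 22.2 kcal/mol, is lower than that for the tert-butyl member, 26.0 kcal/mol. On the size of the gap, the blind forecast of 4.0 kcal/mol for the gap by which the hydrogen member would lie below the other, both barriers taken in electronic energy above the separated molecules at ωB97M-V/def2-TZVP//B3LYP-D3(BJ)/def2-SVP in the gas phase, came out 0.2 kcal/mol too large, which counts as a hit. In the calculation, the barrier in electronic energy above the separated molecules at ωB97M-V/def2-TZVP//B3LYP-D3(BJ)/def2-SVP in the gas phase of the tert-butyl member lies 3.8 kcal/mol above that of the hydrogen member. The geometry calculations give a barrier for the hydrogen member of 17.9 kcal/mol in electronic energy above the separated molecules at B3LYP-D3(BJ)/def2-SVP in the gas phase. For the other member they give a barrier for the tert-butyl member of 18.9 kcal/mol in electronic energy above the separated molecules at B3LYP-D3(BJ)/def2-SVP in the gas phase.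

Let us go to the transition states and take one bond at a time. By bond order is meant the Wiberg bond order in the IAO basis, at B3LYP-D3(BJ)/def2-SVP. Where on the path do we stand? The transition state is early in both members. The bond to ask about now is C2-C7, which closes at the carbon that carries the tert-butyl group. The calculation finds that the share of its change in bond order that C2-C7 has made at the transition state of the tert-butyl member, 20%, is smaller than that at the transition state of the hydrogen member, 31%. The partner bond is C3-C6, at the end of the alkyne that keeps its hydrogen. Here the share of its change in bond order that C3-C6 has made at the transition state of the hydrogen member, 38%, is smaller than that at the transition state of the tert-butyl member, 51%. Within the tert-butyl member, C3-C6 is further along than C2-C7 at the transition state of the tert-butyl member. Looking at the pair of bonds, the mean share of their change in bond order that the two forming bonds have made at the transition state of the hydrogen member, 34%, and that at the transition state of the tert-butyl member, 35%, are about the same. How evenly do the two bonds move? The synchronicity at the transition state of the tert-butyl member, 0.56, is smaller than that at the transition state of the hydrogen member, 0.90. And where does each step end? The reaction energy in electronic energy between the separate, relaxed molecules of the two sides at ωB97M-V/def2-TZVP//B3LYP-D3(BJ)/def2-SVP in the gas phase for the tert-butyl member, -32.1 kcal/mol, is higher than that for the hydrogen member, -40.6 kcal/mol.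

Does the share of C3-C6 go along with the barrier in this pair?

In this pair the lower barrier in electronic energy above the separated molecules at ωB97M-V/def2-TZVP//B3LYP-D3(BJ)/def2-SVP in the gas phase goes with the smaller share of its change in bond order that C3-C6 has made at the transition state.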